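`FC(F)[CH2:4][OH:7].Fc1c(F)c(F)c(C[CH:9]=[O:6])c(F)c1F`

I start with what sits on the reacting atoms. C4 carries a difluoromethyl group, the hydroxyl oxygen O7 and the hydrogen H4. O7 carries H7. C9 is an aldehyde carbon with O6 double-bonded to it. Its other neighbour is a methylene, and that methylene carries a pentafluorophenyl ring.

The reaction is `FC(F)[CH2:4][OH:7].Fc1c(F)c(F)c(C[CH:9]=[O:6])c(F)c1F>>FC(F)[CH:4]=[O:7].Fc1c(F)c(F)c(C[CH2:9][OH:6])c(F)c1F`.

The step drawn here, read from left to right, is an uncatalysed transfer of two hydrogens from an alcohol to a carbonyl group.

I read the bonds next. H4-C4 breaks and H4-C9 forms. O7-H7 breaks and H7-O6 forms. C4-O7 rises to a double bond. C9-O6 drops to a single bond.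

How high should this climb be? The forecaster reasoned that no metal or acid would organise the exchange. It reasoned that H4 would have to cross a long distance between two carbons. The forecaster expected the difluoromethyl group to make C4 a poor hydride donor and to raise the barrier. It expected the pentafluorophenyl ring to act only inductively from one carbon away. The forecaster thought this help at C9 would be too slight to offset the poor donor.

What about the two ends? The forecaster reasoned that the exchange of bonds would be symmetric and that the fluorines would make the difference. It expected the new carbonyl at C4 to pay a penalty for its two neighbouring fluorines. The exchange should be uphill by that penalty.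

I need a number now. Energies are given in electronic energy at ωB97M-V/def2-TZVP//B3LYP-D3(BJ)/def2-SVP in the gas phase and a barrier is counted from the separated molecules, unless something else is named.

I take the bare electronic energy first, and the saddle point sits at a 31.5 kcal/mol barrier above the separated molecules, in electronic energy at ωB97M-V/def2-TZVP//B3LYP-D3(BJ)/def2-SVP in the gas phase. The blind forecast of 42.0 kcal/mol for the barrier in electronic energy above the separated molecules at ωB97M-V/def2-TZVP//B3LYP-D3(BJ)/def2-SVP in the gas phase proved 10.5 kcal/mol too high.

Now I change the kind of energy and keep the rest. With zero-point energy I get a 28.7 kcal/mol barrier above the separated molecules, in electronic energy with zero-point energy at ωB97M-V/def2-TZVP//B3LYP-D3(BJ)/def2-SVP in the gas phase. Enthalpy gives a 28.1 kcal/mol barrier above the separated molecules, in enthalpy at ωB97M-V/def2-TZVP//B3LYP-D3(BJ)/def2-SVP in the gas phase. Free energy is next, and I begin with the harmonic form, which gives a 41.2 kcal/mol barrier above the separated molecules, in free energy (harmonic, 1 atm) at ωB97M-V/def2-TZVP//B3LYP-D3(BJ)/def2-SVP in the gas phase.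

I turn to the low modes. Grimme's treatment gives each vibration an entropy between that of a harmonic oscillator and that of a free rotor, closer to the rotor the softer the vibration, while zero-point energy and enthalpy stay harmonic. That treatment yields a 42.7 kcal/mol barrier above the separated molecules, in free energy (low modes after Grimme, 1 atm) at ωB97M-V/def2-TZVP//B3LYP-D3(BJ)/def2-SVP in the gas phase.

I then change the standard state. The harmonic form becomes a 39.3 kcal/mol barrier above the separated molecules, in free energy (harmonic, 1 M) at ωB97M-V/def2-TZVP//B3LYP-D3(BJ)/def2-SVP in the gas phase. The low-mode form becomes a 40.8 kcal/mol barrier above the separated molecules, in free energy (low modes after Grimme, 1 M) at ωB97M-V/def2-TZVP//B3LYP-D3(BJ)/def2-SVP in the gas phase.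

Now I leave the geometries alone and change the level. On the geometries optimised at B3LYP-D3(BJ)/def2-SVP, the saddle point's and those of the minima on both sides, the barrier in electronic energy above the separated molecules in the gas phase comes to 21.6 kcal/mol at B3LYP-D3(BJ)/def2-SVP, 30.0 kcal/mol at B3LYP/6-31G(d), 24.5 kcal/mol at PBE0-D3(BJ)/def2-TZVP and 31.5 kcal/mol at ωB97M-V/def2-TZVP. I compare the others one at a time. Set against B3LYP-D3(BJ)/def2-SVP, B3LYP/6-31G(d)//B3LYP-D3(BJ)/def2-SVP raises the barrier, counted from the separated molecules, by 8.4 kcal/mol; both barriers are in electronic energy in the gas phase. Set against B3LYP-D3(BJ)/def2-SVP, PBE0-D3(BJ)/def2-TZVP//B3LYP-D3(BJ)/def2-SVP raises the barrier, counted from the separated molecules, by 2.9 kcal/mol; both barriers are in electronic energy in the gas phase.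

Last, I ask where the step leads. The path ends with a reaction energy of 10.4 kcal/mol between the minima at the two ends of the path, in electronic energy at ωB97M-V/def2-TZVP//B3LYP-D3(BJ)/def2-SVP in the gas phase. A second figure is a reaction energy of 11.4 kcal/mol between the minima at the two ends of the path, in electronic energy at B3LYP-D3(BJ)/def2-SVP in the gas phase. I finish with a reaction energy of 7.1 kcal/mol between the separate, relaxed molecules of the two sides, in electronic energy at ωB97M-V/def2-TZVP//B3LYP-D3(BJ)/def2-SVP in the gas phase. The blind forecast of 5.0 kcal/mol for the reaction energy in electronic energy between the separate, relaxed molecules of the two sides at ωB97M-V/def2-TZVP//B3LYP-D3(BJ)/def2-SVP in the gas phase proved 2.1 kcal/mol too low.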